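`CS[C:4](=[S:5])[O:7][c:3]1ccccc1`

Both reactions share the same working parts: a carbon, C4, that carries a methylthio group, a sulfur S5 double-bonded to it, and an oxygen O7 that ties it to a benzene ring at C3. Drawn for the hydrogen member, the reaction is `CS[C:4](=[S:5])[O:7][c:3]1ccccc1>>CS[C:4]([S:5][c:3]1ccccc1)=[O:7]`. The ring walks from oxygen to sulfur in one step. C3-S5 forms and C3-O7 breaks, while O7-C4 rises to a double bond and C4-S5 drops to a single bond.

The one change comes in the fluoro member, `CS[C:4](=[S:5])[O:7][c:3]1ccc(F)cc1`, which has a fluorine on the ring carbon opposite C3, in place of a hydrogen. Two ring carbons lie between that position and C3 on each side. No bond forms or breaks at that carbon or next to it.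

This leaves three things to ask as a bench chemist. What does this one atom do to the barrier? Do the two bonds at C3 stand any differently at the transition state? Where does the step end?

Energies first: unless the sentence names something else, read every energy as electronic energy at ωB97M-V/def2-TZVP on geometries from B3LYP-D3(BJ)/def2-SVP in the gas phase and every barrier as measured from the reactant at its lowest located minimum. The hydrogen member has a barrier for the hydrogen member of 41.9 kcal/mol in electronic energy above the reactant at its lowest located minimum at ωB97M-V/def2-TZVP//B3LYP-D3(BJ)/def2-SVP in the gas phase. The fluoro member has a barrier for the fluoro member of 42.9 kcal/mol in electronic energy above the reactant at its lowest located minimum at ωB97M-V/def2-TZVP//B3LYP-D3(BJ)/def2-SVP in the gas phase. Set side by side, the barrier in electronic energy above the reactant at its lowest located minimum at ωB97M-V/def2-TZVP//B3LYP-D3(BJ)/def2-SVP in the gas phase of the fluoro member lies 1.1 kcal/mol above that of the hydrogen member.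

Now the transition states, with bond orders in mind: the bond orders are of Wiberg's kind, in the IAO basis, at B3LYP-D3(BJ)/def2-SVP. C3 carries both the bond that breaks and the bond that forms, and the ring carbon that was changed faces it across the ring. How far has each bond come? At the transition state of the fluoro member, C3-O7 and C3-S5 are about equally far along. Across the pair, the two members are about the same in the C3-S5 distance, the C3-O7 distance, the mean share of their change in bond order that the two forming and breaking bonds have made and the synchronicity, all at the transition state. And where does this point sit on the path? The transition state is central in both members.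

Then the far end of the step. The hydrogen member finishes as `CS[C:4](=[O:7])[S:5][c:3]1ccccc1` and the fluoro member as `CS[C:4](=[O:7])[S:5][c:3]1ccc(F)cc1`, each with O7 now a carbonyl oxygen and the ring on S5. The reaction energy in electronic energy between the reactant and the product, each at its lowest located minimum at ωB97M-V/def2-TZVP//B3LYP-D3(BJ)/def2-SVP in the gas phase for the hydrogen member, -14.7 kcal/mol, and that for the fluoro member, -15.4 kcal/mol, are about the same.

One more look at the barriers: the barrier in electronic energy above the reactant at its lowest located minimum at B3LYP-D3(BJ)/def2-SVP in the gas phase for the hydrogen member, 40.4 kcal/mol, and that for the fluoro member, 41.3 kcal/mol, are about the same.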